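A forecaster looking at this step saw the structures and the bonds that change, and saw none of the calculated numbers. The step as drawn is `COC(=O)[C:9](=[CH2:7])[CH2:3][N+:6](C)(C)[O-:8]>>COC(=O)[C:9]([CH2:7][O:8][N:6](C)C)=[CH2:3]`. As drawn, from left to right, this step is a [2,3]-Meisenheimer rearrangement of an allylic amine oxide. On the left, N6 carries two methyl groups, the oxygen O8 and the carbon C3, with a formal plus charge on N6 and a formal minus charge on O8. C3 is joined to C9, which bears the ester group and a double bond to the methylene end C7. On the right, O8 sits between N6 and C7. C7-O8 forms and C3-N6 breaks, while C9-C3 rises to a double bond and C7-C9 drops to a single bond.

The forecaster reasoned that the ester group on C9 would make the alkene electron-poor and that O8 would attack C7 readily. It judged that the step would run strongly downhill. From that it expected an early transition state, one that would resemble the reactant. C3-N6 should be only moderately stretched there, and C7-O8 should still be long. The forming bond should also stand somewhat longer than the breaking one. The forecaster assumed that the ester on C9 would help the barrier.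

Now the energy. Energies are given in electronic energy at PBE0-D3(BJ)/def2-TZVP//B3LYP-D3(BJ)/def2-SVP in the gas phase and a barrier is counted from the reactant at its lowest located minimum, unless something else is named. The calculation arrives at a 13.6 kcal/mol barrier at PBE0-D3(BJ)/def2-TZVP//B3LYP-D3(BJ)/def2-SVP in the gas phase, in electronic energy, above the reactant at its lowest located minimum. The blind forecast of 20.0 kcal/mol for the barrier in electronic energy above the reactant at its lowest located minimum at PBE0-D3(BJ)/def2-TZVP//B3LYP-D3(BJ)/def2-SVP in the gas phase proved 6.4 kcal/mol too high. Over the whole step, the computed result is a reaction energy of -9.6 kcal/mol at PBE0-D3(BJ)/def2-TZVP//B3LYP-D3(BJ)/def2-SVP in the gas phase, in electronic energy, between the reactant and the product, each at its lowest located minimum.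

Next come the two bonds that carry the rearrangement. For the breaking bond, the path starts from a C3-N6 distance of 1.54 Å at the reactant end of the path and passes through a C3-N6 distance of 1.96 Å at the transition state. The forecast of 2.05 Å for C3-N6 proved 0.09 Å too long, which counts as a hit. The new bond ends up with a C7-O8 distance of 1.42 Å at the product end of the path, and the path reaches it through a C7-O8 distance of 1.99 Å at the transition state. The forecast of 2.10 Å for C7-O8 proved 0.11 Å too long, which counts as a hit.

How far have the atoms moved on at the saddle point? Charges are IAO charges and bond orders are Wiberg bond orders in the IAO basis, at B3LYP-D3(BJ)/def2-SVP. Oxygen passes from a charge of -0.70 e on O8 at the reactant end of the path to a charge of -0.47 e on O8 at the transition state. Nitrogen passes from a charge of 0.29 e on N6 at the reactant end of the path to a charge of 0.17 e on N6 at the transition state. The optimised structure has a C7-O8 bond order of 0.41 and a C3-N6 bond order of 0.48. In the carbon frame it has a C9-C3 bond order of 1.30 and a C7-C9 bond order of 1.42. C7-O8 has covered 41% of the way to its product bond order, and C3-N6 has covered 45% of the way to its product bond order. At the transition state, C3-N6 and C7-O8 are about equally far along, with a synchronicity of 0.95 at the transition state. The path has a single stage. On average the two forming and breaking bonds stand at 43% of their change in bond order at the transition state. The blind forecast that the transition state would be early does not hold: the saddle point is central.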